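Before any number, what does the drawing itself settle? Take the cyclobutyl member as drawn: `O=[c:1]1[o:8][c:3](C2CCC2)[n:9][n:5]1C1CC1>>O=[C:1]=[O:8].C1CC([C:3]#[N+:9][N-:5]C2CC2)C1`. The reactant contains a five-membered ring. C1 carries the carbonyl oxygen, N5 carries a cyclopropyl group and C3 carries the cyclobutyl group. C3-O8 and N5-C1 must break, and C1 and O8 leave as carbon dioxide. The second member is `O=[c:1]1[o:8][c:3](C2OCCO2)[n:9][n:5]1C1CC1`, where a 1,3-dioxolan-2-yl group stands on C3. Everything else in the drawing is the same. The change sits directly on C3, an atom that loses a bond. The attached carbon of the group bears two oxygens in this member and none in the cyclobutyl member.

What should a change at this position do to the barrier? The forecaster reasoned that C3 would need electron density as its triple bond to N9 built up. It reasoned that the two oxygens would pull density from C3 at just that moment. It expected the cyclobutyl group to act as a mildly donating alkyl group without that penalty. The forecaster expected the cyclobutyl member to have the lower barrier. The forecaster reasoned that the effect would act only inductively through one saturated carbon, and it guessed a figure for the gap.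

The setting, unless another is named: electronic energy, ωB97M-V/def2-TZVP//B3LYP-D3(BJ)/def2-SVP, the gas phase, with a barrier measured from the minimum at the reactant end of the path. Concerning the order of the two barriers, the blind forecast that the cyclobutyl member would have the lower barrier holds: the barrier in electronic energy above the minimum at the reactant end of the path at ωB97M-V/def2-TZVP//B3LYP-D3(BJ)/def2-SVP in the gas phase for the cyclobutyl member, 59.9 kcal/mol, is lower than that for the 1,3-dioxolan-2-yl member, 61.2 kcal/mol. The blind forecast of 1.5 kcal/mol for the gap by which the cyclobutyl member would lie below the other, both barriers taken in electronic energy above the minimum at the reactant end of the path at ωB97M-V/def2-TZVP//B3LYP-D3(BJ)/def2-SVP in the gas phase, came out 0.2 kcal/mol too large, which counts as a hit. In the calculation, the barrier in electronic energy above the minimum at the reactant end of the path at ωB97M-V/def2-TZVP//B3LYP-D3(BJ)/def2-SVP in the gas phase of the 1,3-dioxolan-2-yl member lies 1.3 kcal/mol above that of the cyclobutyl member.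

What has to be known now is the shape of each transition state. By bond order is meant the Wiberg bond order in the IAO basis, by charge the IAO charge, at B3LYP-D3(BJ)/def2-SVP. The changed group stands on C3. The bond to ask about now is C3-O8. C3-O8 at the transition state of the cyclobutyl member, 2.50 Å, is longer than that bond at the transition state of the 1,3-dioxolan-2-yl member, 2.45 Å. And the other bond that breaks, N5-C1? The two members are about the same in the N5-C1 distance, the charge on C1 and the charge on O8, all at the transition state.

Which of the two bonds has come further in each member? At the transition state of the cyclobutyl member, N5-C1 is less advanced than C3-O8. At the transition state of the 1,3-dioxolan-2-yl member, N5-C1 is less advanced than C3-O8. Where on the path do the two saddle points stand? The transition state is late in both members. And where does the step end? On the computed path, the reaction energy in electronic energy between the minima at the two ends of the path at ωB97M-V/def2-TZVP//B3LYP-D3(BJ)/def2-SVP in the gas phase for the cyclobutyl member, 47.6 kcal/mol, is higher than that for the 1,3-dioxolan-2-yl member, 45.7 kcal/mol.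

How far does the gap hang on the level? The calculation also holds a barrier of 54.5 kcal/mol in electronic energy above the minimum at the reactant end of the path at B3LYP-D3(BJ)/def2-SVP in the gas phase for the cyclobutyl member. Beside it stands a barrier of 54.6 kcal/mol in electronic energy above the minimum at the reactant end of the path at B3LYP-D3(BJ)/def2-SVP in the gas phase for the 1,3-dioxolan-2-yl member.

That leaves the reacting atoms themselves. What charge sits on the atom that bears the changed group? The charge on C3 at the transition state of the cyclobutyl member, 0.20 e, is more positive than that at the transition state of the 1,3-dioxolan-2-yl member, 0.13 e. By this measure, the forecaster's expectation that the two oxygens would pull density from C3 does not hold. And on N5? The charge on N5 at the transition state of the 1,3-dioxolan-2-yl member, -0.10 e, is more positive than that at the transition state of the cyclobutyl member, -0.14 e. Does the barrier go along with the charge on N5 at the transition state here? In this pair the lower barrier in electronic energy above the minimum at the reactant end of the path at ωB97M-V/def2-TZVP//B3LYP-D3(BJ)/def2-SVP in the gas phase goes with the more negative charge on N5 at the transition state.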